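`C[NH:6][NH:3][CH2:4][CH2:5]O`

How far, and which way, is the barrier of this step corrected, and what margin do I keep for a further step of its kind?

Let us take the ring of five reacting atoms at the saddle point, C5, H6, N6, N3 and C4, and the reaction that passes through it: `C[NH:6][NH:3][CH2:4][CH2:5]O>>C/[N:6]=[NH+:3]\[CH2-:4].O[CH3:5]`. The bonds that change in this step: a carbon-hydrogen bond forms, a carbon-carbon bond breaks, a hydrogen-nitrogen bond breaks and a nitrogen-nitrogen single bond becomes a double bond; the members of its class, steps that start from one molecule, drawn from a public data set and recomputed here, share this pattern. Of a structure only the changing bonds, and which of them have an atom in common, decide on membership; 10 non-hydrogen atoms is the largest member's size.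

The reactant, `C[NH:6][NH:3][CH2:4][CH2:5]O`, is one open chain. N6 bears a methyl group and H6. N3 bears a hydrogen of its own and is joined to the methylene carbon C4. C4 is joined to C5, a second methylene carbon that carries the hydroxyl group. N6-H6 breaks, C5-H6 forms, and C5-C4 breaks in the same step, which parts the chain into two molecules. N3-N6 rises to a double bond. One product is methanol, `[CH3:5]O`, whose carbon C5 now bears the former H6 beside its two original hydrogens and the hydroxyl group. The other, `[CH2-:4]/[NH+:3]=[N:6]\C`, ends at C4: C4 carries a formal negative charge, N3 a formal positive charge beside its hydrogen, and N6 has no hydrogen.

Both barriers count from the minimum at the reactant end of the path, at B3LYP-D3(BJ)/def2-SVP in the gas phase, with geometries and harmonic frequencies of that level; in this class one molecule passes through the saddle point. The zero-point energy is the vibrational energy left at absolute zero; the saddle point's share less the starting point's is added to the electronic barrier. The electronic barrier of this step, 72.4 kcal/mol, becomes 67.5 kcal/mol with zero-point energy: the correction amounts to -4.9 kcal/mol. In the 51 steps counted for this class the median correction is -5.3 kcal/mol, four in five from -6.0 kcal/mol to -4.7 kcal/mol; this step's correction lies inside that range. A margin of 0.7 kcal/mol around the electronic barrier less 5.3 kcal/mol took in at least four in five of these steps: keep it for a further step. Tried on this step: 72.4 kcal/mol with 5.3 kcal/mol taken off comes to 67.1 kcal/mol; the calculation gives 67.5 kcal/mol: 0.4 kcal/mol off, inside the margin.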